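`O=S(=O)(c1ccccc1)[N:6]=[N+:1]=[N-:7].C=[C:9]=[CH2:8]`

How high is the barrier when this azide adds to allene, and where on the path does the transition state lie?

Good question, and the place to begin is the ring of atoms in which the bonds change. Five atoms make it up: N6, N1 and N7 from the azide chain, C8 and C9 from the hydrocarbon. Here is the reaction as drawn: `O=S(=O)(c1ccccc1)[N:6]=[N+:1]=[N-:7].C=[C:9]=[CH2:8]>>C=[C:9]1[N:6](S(=O)(=O)c2ccccc2)[N:1]=[N:7][CH2:8]1`. As drawn, from left to right, this step is a 1,3-dipolar cycloaddition of an azide to an alkene.

Let us read the structures slowly. On the left, N6 carries the benzenesulfonyl group, N1 in the middle of the chain has a formal positive charge, and N7 at the open end has a formal negative charge. In the hydrocarbon, C9 is the central carbon, with a double bond to C8 on one side and a double bond to an unlabelled methylene carbon on the other. On the right, C9 is joined to N6 and to C8, and N7 is joined to C8, so each end of the azide chain is bonded to a carbon. The unlabelled methylene carbon stays on C9 by its double bond, outside the new ring.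

N6-C9 and N7-C8 are the new bonds. N6-N1 drops to a single bond, and C9-C8 drops to a single bond. As drawn, the new ring holds a double bond between N1 and N7.

Now two conventions, and then we can walk along the path. Energies are given in electronic energy at B3LYP-D3(BJ)/def2-SVP in the gas phase and a barrier is counted from the complex of the two partners, unless something else is named. In the same way, by bond order is meant the Wiberg bond order in the IAO basis.

Take the atoms N6 and C9, and with them N7 and C8: in the calculation, the point at 1% of the stretch of the path in which the bonds change has an electronic energy at B3LYP-D3(BJ)/def2-SVP in the gas phase of 12.4 kcal/mol above the complex of the two partners, with 2.52 Å for N6-C9 (bond order 0.05), 2.57 Å for N7-C8 (0.06).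

How high is the transition state itself? The calculation finds a barrier of 21.0 kcal/mol above the complex of the two partners, in electronic energy at B3LYP-D3(BJ)/def2-SVP in the gas phase. Right beside it stands a barrier of 25.8 kcal/mol above the complex of the two partners, in electronic energy at ωB97M-V/def2-TZVP//B3LYP-D3(BJ)/def2-SVP in the gas phase.

Where does the transition state lie? 37% of the stretch of the path in which the bonds change lies before the transition state. Early or late is judged here by the bond orders: on average the two forming bonds have come 31% of their way at the transition state (early under 40%, late over 60%), which makes it early; the place on the way, in per cent of the stretch, is a second measure. The path has a single stage.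

Past the saddle point, N6-C9 and N7-C8 are again the bonds to read. Here, the point at 74% of the stretch of the path in which the bonds change has an electronic energy at B3LYP-D3(BJ)/def2-SVP in the gas phase of 1.8 kcal/mol above the complex of the two partners, with 1.80 Å for N6-C9 (bond order 0.72), 1.76 Å for N7-C8 (0.82). From the point at 74% of that stretch the energy has 35.0 kcal/mol yet to fall to the minimum at the product end of the path. The step comes with a -33.2 kcal/mol reaction energy between the minima at the two ends of the path, in electronic energy at B3LYP-D3(BJ)/def2-SVP in the gas phase.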